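How can one saddle point have several barriers, and which of them do I quote?

Take the step `C[C:7]1=[CH:8][C:1](=O)[C@@H:9]1Oc1ccccc1>>C/[C:7]([CH:8]=[C:1]=O)=[CH:9]/Oc1ccccc1` and read its bonds, one at a time. C1-C9 breaks. C1-C8 rises to a double bond. C7-C9 rises to a double bond. C8-C7 drops to a single bond. The oxygen on C1 stays attached, the methyl group stays on C7, and the phenoxy group stays on C9. The four-membered ring of the reactant is gone in the product, while the phenyl ring stays.

As drawn, from left to right, this step is an electrocyclic ring opening of a cyclobutenone to a vinylketene.

That leaves three questions open. How high is the saddle point? From which point is its height counted? And what becomes of the number when the same geometries go to other levels of theory?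

Let us fix the convention before any energy appears: barriers are counted from the reactant at its lowest located minimum; unless something else is named they are given in electronic energy, in the gas phase, at ωB97M-V/def2-TZVP//B3LYP-D3(BJ)/def2-SVP. On that convention, the step has a 37.0 kcal/mol barrier in electronic energy above the reactant at its lowest located minimum at ωB97M-V/def2-TZVP//B3LYP-D3(BJ)/def2-SVP in the gas phase.

Now the starting point of the count. The path that runs down from the saddle point ends in a minimum on the reactant side, and that minimum is a starting point of its own. Counting from this end of the path, the same saddle point has a 37.0 kcal/mol barrier in electronic energy above the minimum at the reactant end of the path at ωB97M-V/def2-TZVP//B3LYP-D3(BJ)/def2-SVP in the gas phase.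

Next comes the level of theory. Hold the geometries still and change the way the energy is evaluated on them. On the geometries optimised at B3LYP-D3(BJ)/def2-SVP, the saddle point's and those of the minima on both sides, the barrier in electronic energy above the reactant at its lowest located minimum in the gas phase comes to 33.8 kcal/mol at B3LYP-D3(BJ)/def2-SVP, 34.2 kcal/mol at B3LYP-D3(BJ)/6-31G(d), 36.1 kcal/mol at M06-2X/def2-TZVP, 36.6 kcal/mol at PBE0-D3(BJ)/def2-SVP and 37.0 kcal/mol at ωB97M-V/def2-TZVP.

Each of these can also be held against the level that produced the geometries, and that gives a shift for each one. To begin with, set against B3LYP-D3(BJ)/def2-SVP, B3LYP-D3(BJ)/6-31G(d)//B3LYP-D3(BJ)/def2-SVP moves the barrier, counted from the reactant at its lowest located minimum, by 0.4 kcal/mol, which counts as about the same, both in electronic energy in the gas phase. Next, set against B3LYP-D3(BJ)/def2-SVP, M06-2X/def2-TZVP//B3LYP-D3(BJ)/def2-SVP raises the barrier, counted from the reactant at its lowest located minimum, by 2.3 kcal/mol, both in electronic energy in the gas phase. Then, set against B3LYP-D3(BJ)/def2-SVP, PBE0-D3(BJ)/def2-SVP//B3LYP-D3(BJ)/def2-SVP raises the barrier, counted from the reactant at its lowest located minimum, by 2.8 kcal/mol, both in electronic energy in the gas phase.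

So much for the height of the saddle point; where does the step lead?

The step has a reaction energy of -1.8 kcal/mol in electronic energy between the minima at the two ends of the path at ωB97M-V/def2-TZVP//B3LYP-D3(BJ)/def2-SVP in the gas phase. It also has a reaction energy of -4.7 kcal/mol in electronic energy between the minima at the two ends of the path at B3LYP-D3(BJ)/def2-SVP in the gas phase.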